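We begin with the ring of reacting atoms, and to find it we put the whole reaction on the board: `CC(=O)[C:8]#[N+:9][N-:4]C.c1cncc([C:5]#[CH:6])c1>>CC(=O)[c:8]1[n:9][n:4](C)[cH:6][c:5]1-c1cccnc1`. At the saddle point, five atoms make up that ring: C8, N9 and N4 from `C[N-][N+]#CC(C)=O`, with C5 and C6 from `C#Cc1cccnc1`.

As drawn, from left to right, this step is a 1,3-dipolar cycloaddition of a nitrile imine to an alkyne.

Let us read the partners atom by atom. C8 carries the acetyl group and is drawn with a triple bond to N9. N9 bears the positive charge, while N4 bears the negative charge and a methyl group. In the alkyne, C5 carries the pyridine ring and C6 is the terminal carbon with its hydrogen. Two bonds form, C8-C5 and N4-C6, and the drawn product `CC(=O)c1nn(C)cc1-c1cccnc1` has these atoms joined in a closed ring.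

The saddle point and the minima on both sides are optimised at B3LYP-D3(BJ)/def2-SVP, in the gas phase. Every other level we discuss today is a single point on those geometries. So we have two open questions. How high is the saddle point above the complex, and what value does each of the other levels give for it?

What follows is electronic energy at B3LYP-D3(BJ)/def2-SVP in the gas phase, with each barrier counted from the complex of the two partners, wherever nothing else is named. On this footing, the calculation arrives at a barrier that comes to 13.5 kcal/mol above the complex of the two partners, in electronic energy at B3LYP-D3(BJ)/def2-SVP in the gas phase. For the step as a whole, we write down a reaction energy that comes to -103.9 kcal/mol between the minima at the two ends of the path, in electronic energy at B3LYP-D3(BJ)/def2-SVP in the gas phase.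

Now we keep the functional and change the basis set. The first single point yields a barrier that comes to 12.7 kcal/mol above the complex of the two partners, in electronic energy at B3LYP-D3(BJ)/6-31G(d)//B3LYP-D3(BJ)/def2-SVP in the gas phase. Beside it we write a reaction energy that comes to -103.7 kcal/mol between the minima at the two ends of the path, in electronic energy at B3LYP-D3(BJ)/6-31G(d)//B3LYP-D3(BJ)/def2-SVP in the gas phase. In electronic energy in the gas phase, the change from B3LYP-D3(BJ)/def2-SVP to B3LYP-D3(BJ)/6-31G(d)//B3LYP-D3(BJ)/def2-SVP moves the barrier, counted from the complex of the two partners, by 0.8 kcal/mol: the two values count as about the same.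

We take one more basis set with that same functional. Here we find a barrier that comes to 14.5 kcal/mol above the complex of the two partners, in electronic energy at B3LYP-D3(BJ)/def2-TZVP//B3LYP-D3(BJ)/def2-SVP in the gas phase. The step as a whole comes out as a reaction energy that comes to -96.1 kcal/mol between the minima at the two ends of the path, in electronic energy at B3LYP-D3(BJ)/def2-TZVP//B3LYP-D3(BJ)/def2-SVP in the gas phase. In electronic energy in the gas phase, the change from B3LYP-D3(BJ)/def2-SVP to B3LYP-D3(BJ)/def2-TZVP//B3LYP-D3(BJ)/def2-SVP moves the barrier, counted from the complex of the two partners, by 1.0 kcal/mol: the two values count as about the same.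

What happens if the basis set of the optimisation stays and the functional changes? The board now carries a barrier that comes to 12.6 kcal/mol above the complex of the two partners, in electronic energy at PBE0-D3(BJ)/def2-SVP//B3LYP-D3(BJ)/def2-SVP in the gas phase. Next to it goes a reaction energy that comes to -115.4 kcal/mol between the minima at the two ends of the path, in electronic energy at PBE0-D3(BJ)/def2-SVP//B3LYP-D3(BJ)/def2-SVP in the gas phase. In electronic energy in the gas phase, the change from B3LYP-D3(BJ)/def2-SVP to PBE0-D3(BJ)/def2-SVP//B3LYP-D3(BJ)/def2-SVP moves the barrier, counted from the complex of the two partners, by 0.9 kcal/mol: the two values count as about the same.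

One pairing of functional and basis set remains. It gives a barrier that comes to 15.2 kcal/mol above the complex of the two partners, in electronic energy at ωB97M-V/def2-TZVP//B3LYP-D3(BJ)/def2-SVP in the gas phase. We add a reaction energy that comes to -107.3 kcal/mol between the minima at the two ends of the path, in electronic energy at ωB97M-V/def2-TZVP//B3LYP-D3(BJ)/def2-SVP in the gas phase. In electronic energy in the gas phase, the change from B3LYP-D3(BJ)/def2-SVP to ωB97M-V/def2-TZVP//B3LYP-D3(BJ)/def2-SVP raises the barrier, counted from the complex of the two partners, by 1.7 kcal/mol.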